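Which bonds have to be made and broken in `CC(C)[C:3]([C:4](C)=[O:10])=[C:5]=[O:1].C[C:6]#[CH:2]>>CC(C)[c:3]1[c:4](C)[o:10][c:6](C)[cH:2][c:5]1=[O:1]`?

The step drawn here, read from left to right, is a [4+2] cycloaddition of an alpha-oxoketene with an alkyne to a 4H-pyran-4-one.

Two bonds form, O10-C6 and C5-C2, and no bond breaks outright; the remaining changes are changes of bond order. The left side holds two molecules. One is a ketene with an isopropyl group and an acetyl group on C3; C5 is the central ketene carbon, and O10-C4 is the acetyl carbonyl. The other is propyne, whose triple bond is C6-C2. Of its two reacting atoms, C2 is the terminal carbon and bears a hydrogen, while C6 bears a methyl group. The right side holds one molecule, built on a six-membered ring of O10, C4, C3, C5, C2 and C6. O10-C6 joins the acetyl oxygen to the methyl-bearing alkyne carbon, and C5-C2 joins the central ketene carbon to the hydrogen-bearing alkyne carbon. Written with localised bonds, the ring has these changes: O10-C4 drops to a single bond, C3-C5 drops to a single bond, and C4-C3 rises to a double bond. C6-C2, a triple bond on the left, is a double bond in the ring.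

Both reaction energies are taken between the separate, relaxed molecules of the two sides, the reactant side's energy being taken off the product side's; in this class two molecules become one; energies, geometries and harmonic frequencies alike come from B3LYP-D3(BJ)/def2-SVP, gas phase; free energies are for ideal gases at 298.15 K, each species at 1 atm. This step has an electronic reaction energy of -63.4 kcal/mol; in free energy it stands at -44.4 kcal/mol: a correction of +19.0 kcal/mol. The entropy term alone comes to +15.0 kcal/mol: the product is one molecule where two moved and turned freely, and that motion is now vibration; the remaining +4.0 kcal/mol of the correction comes from zero-point energy and thermal enthalpy. Class aside, over 22,021 computed steps in which two molecules become one, none larger than 28 non-hydrogen atoms, the middle one of the corrections is +18.1 kcal/mol; four in five stay between +16.1 kcal/mol and +19.7 kcal/mol; without a class to go by, the estimate is the electronic reaction energy plus 18.1 kcal/mol, give or take 2.0 kcal/mol. That count is mostly of cycloadditions, though, and a whole class of any kind can lie outside its margin, often at about 15 kcal/mol. Among 277 counted steps of this class the median correction is +18.8 kcal/mol; +17.5 kcal/mol to +20.1 kcal/mol holds four in five; the step told here stands inside that range. Knowing the class sharpens the estimate: add 18.8 kcal/mol to the electronic reaction energy of a further step to reach the one in free energy, margin 1.3 kcal/mol, that range's farthest reach from its median; neither margin says how accurate a reaction energy is at this level: each measures the spread of the correction. For this step the coarser estimate is -45.3 kcal/mol, the computed value -44.4 kcal/mol: 0.9 kcal/mol away, inside the coarser rule's margin of 2.0 kcal/mol. By the class's rule the estimate is -63.4 kcal/mol plus 18.8 kcal/mol, or -44.6 kcal/mol: a gap of 0.2 kcal/mol to the computed -44.4 kcal/mol, inside that rule's margin of 1.3 kcal/mol; of the two the class's rule lands nearer.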